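`C[C:8]1=[C:2](c2ccc(F)cc2)[CH2:9][O:4][S@@:7](=O)[CH2:5]1`

What does the aryl group on C2 of `C[C:8]1=[C:2](c2ccc(F)cc2)[CH2:9][O:4][S@@:7](=O)[CH2:5]1` do to the barrier of the step `C[C:8]1=[C:2](c2ccc(F)cc2)[CH2:9][O:4][S@@:7](=O)[CH2:5]1>>C[C:8]([C:2](c1ccc(F)cc1)=[CH2:9])=[CH2:5].O=[S:7]=[O:4]`? The drawn molecule is a six-membered ring that holds sulfur, oxygen and three carbons besides C2. C8 and C2 are joined by the double bond, C8 carries a methyl group, and C2 carries the 4-fluorophenyl group. In the step, C5-S7 breaks and C9-O4 breaks, and sulfur dioxide leaves the diene `[CH2:5]=[C:8](C)[C:2](=[CH2:9])c1ccc(F)cc1` behind. C8-C2 drops to a single bond, while C5-C8, C2-C9 and O4-S7 each rise to a double bond.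

The partner `C[C:8]1=[C:2](c2c(F)c(F)c(F)c(F)c2F)[CH2:9][O:4][S@:7](=O)[CH2:5]1` carries a pentafluorophenyl group on C2, with five fluorines on the aryl ring where the first member has one. C2 itself belongs to neither breaking bond, but it is bonded directly to C9, and C8 links it to C5. The change therefore stands next to one reacting atom and one atom further from the other. Does it reach the barrier, and how far? Does it show at C9-O4, at C5-S7, or at both?

The energies come in here. Energies are given in electronic energy at ωB97M-V/def2-TZVP//B3LYP-D3(BJ)/def2-SVP in the gas phase, unless something else is named, and a barrier is counted from the reactant at its lowest located minimum. In the calculation, going from the pentafluorophenyl member to the 4-fluorophenyl member lowers the barrier in electronic energy above the reactant at its lowest located minimum at ωB97M-V/def2-TZVP//B3LYP-D3(BJ)/def2-SVP in the gas phase by 2.1 kcal/mol, from 24.9 kcal/mol to 22.8 kcal/mol.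

The transition states are taken one bond at a time, beginning at the carbon neighbouring C2. At the computed saddle points, C9-O4 at the transition state of the 4-fluorophenyl member, 2.00 Å, is longer than that bond at the transition state of the pentafluorophenyl member, 1.95 Å. C5-S7 is the other breaking bond, the one at the carbon beyond C8. In the optimised structures, C5-S7 at the transition state of the 4-fluorophenyl member, 2.21 Å, is shorter than that bond at the transition state of the pentafluorophenyl member, 2.27 Å.

Lengths are one measure of these bonds, and the change in bond order is another. By bond order is meant the Wiberg bond order in the IAO basis, at B3LYP-D3(BJ)/def2-SVP. On that measure, the two members are about the same in the share of its change in bond order that C5-S7 has made and the share of its change in bond order that C9-O4 has made, all at the transition state. Along the path, the transition state is central in both members.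

Where does the step end for each member? As computed, the reaction energy in electronic energy between the separate, relaxed molecules of the two sides at ωB97M-V/def2-TZVP//B3LYP-D3(BJ)/def2-SVP in the gas phase for the pentafluorophenyl member, 10.6 kcal/mol, and that for the 4-fluorophenyl member, 10.4 kcal/mol, are about the same.

Does the C5-S7 distance at the transition state go along with the barrier in this pair?

In this pair the lower barrier in electronic energy above the reactant at its lowest located minimum at ωB97M-V/def2-TZVP//B3LYP-D3(BJ)/def2-SVP in the gas phase goes with the shorter C5-S7 distance at the transition state.

The level of the geometries offers a final comparison. There, the barrier in electronic energy above the reactant at its lowest located minimum at B3LYP-D3(BJ)/def2-SVP in the gas phase for the pentafluorophenyl member, 20.5 kcal/mol, is higher than that for the 4-fluorophenyl member, 17.9 kcal/mol.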